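Start with what sits around the reacting atoms. In the diazo compound `CC[C:1](C)=[N+:3]=[N-:6]`, C1 carries an ethyl and a methyl group and is double-bonded to N3, which bears the formal positive charge; N6, at the end of the chain, bears the formal negative charge. In the alkene `O=[N+]([O-])[CH:7]=[CH2:2]`, C7 carries the nitro group and one hydrogen, while C2 is a plain methylene end. The product `CC[C@:1]1(C)[N:3]=[N:6][C@@H:7]([N+](=O)[O-])[CH2:2]1` is a ring of five atoms in which C1 is tied to C2 and N6 to C7, and the nitrogen-nitrogen double bond lies between N3 and N6.

The bookkeeping is short. C1-C2 forms and N6-C7 forms. C1-N3 drops to a single bond, and C2-C7 drops to a single bond as well. C1 ends up with four carbon or nitrogen neighbours and no hydrogen, and C7 becomes a stereocentre next to the nitro group.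

That leaves the questions a drawing cannot settle. How high is the climb? Where on the way does the top lie? Do the two new bonds close at one pace, or one after the other?

Two conventions are needed for what follows. For the energies, unless something else is named, an energy here is an electronic energy at B3LYP-D3(BJ)/def2-SVP in the gas phase, and a barrier is counted from the complex of the two partners. For the bonding, charges are IAO charges and bond orders are Wiberg bond orders in the IAO basis.

Now walk the path from the reactant end. The thing to watch on the way up is the pair of gaps between the two molecules, carbon to carbon at one side and nitrogen to carbon at the other. In the computed path, 24% into the stretch of the path in which the bonds change, the electronic energy at B3LYP-D3(BJ)/def2-SVP in the gas phase stands at 5.2 kcal/mol above the complex of the two partners; C1-C2 is 2.28 Å long (bond order 0.27), N6-C7 is 2.55 Å long (0.13).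

How much is still to be climbed from there, and where is the top? According to the calculation, the transition state lies at 33% of the stretch of the path in which the bonds change. The height of that top comes out as a 5.8 kcal/mol barrier in electronic energy above the complex of the two partners at B3LYP-D3(BJ)/def2-SVP in the gas phase. Re-evaluating the energy on the same geometries gives a 6.9 kcal/mol barrier in electronic energy above the complex of the two partners at ωB97M-V/def2-TZVP//B3LYP-D3(BJ)/def2-SVP in the gas phase.

Next comes the question of sequence for the two closing bonds. Followed over the whole stretch, along the path C1-C2 changes before N6-C7.

What remains is the product end, where the ring is all but closed. The points to check there are the same two contacts and the energy relative to the starting complex. Close to the finish, 98% into the stretch of the path in which the bonds change, the electronic energy at B3LYP-D3(BJ)/def2-SVP in the gas phase stands at 25.6 kcal/mol below the complex of the two partners; C1-C2 is 1.57 Å long (bond order 0.95), N6-C7 is 1.65 Å long (0.85).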